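What sits on the reacting atoms can be read straight off the drawing: `C[N+:6](=[CH2:5])[CH2-:7].CO[C:8](C)=[CH2:1]>>CO[C@@:8]1(C)[CH2:7][N:6](C)[CH2:5][CH2:1]1`. As drawn, from left to right, this step is a 1,3-dipolar cycloaddition of an azomethine ylide to an alkene. In the ylide, N6 stands in the middle, bearing a methyl group and the formal plus charge. Its two ends are methylene groups: C5, double-bonded to N6, and C7, which carries the formal minus charge. The alkene has a methylene end, C1, and a substituted end, C8, which bears a methoxy group and a methyl group. Two bonds form, C5-C1 and C7-C8. C5-N6 drops to a single bond, and C1-C8 drops to a single bond. The product `CO[C@:8]1(C)[CH2:1][CH2:5][N:6](C)[CH2:7]1` holds a saturated five-membered ring with a neutral ring nitrogen, and C8 is now a ring carbon bearing the methoxy and methyl groups. Barriers from the separated molecules, in electronic energy, in the gas phase, on geometries optimised at B3LYP-D3(BJ)/def2-SVP. Between B3LYP-D3(BJ)/def2-SVP and ωB97M-V/def2-TZVP this step's barrier moves by +4.0 kcal/mol: from 2.7 kcal/mol to 6.7 kcal/mol. In its class 170 steps are computed alike, median move +3.7 kcal/mol; between +2.4 kcal/mol and +5.0 kcal/mol fall eight of ten moves: this step lies inside that span. Take what B3LYP-D3(BJ)/def2-SVP gives for the barrier of a next step computed alike, add the class's median, and the result estimates the ωB97M-V/def2-TZVP barrier within an allowance of 1.3 kcal/mol: no fewer than eight of ten counted steps lay within the allowance. This step's own barriers, 2.7 kcal/mol at B3LYP-D3(BJ)/def2-SVP and 6.7 kcal/mol at ωB97M-V/def2-TZVP, differ by 4.0 kcal/mol; the median puts the sum at 6.4 kcal/mol, a distance of 0.3 kcal/mol: within the allowance. This step is itself among the 170 steps counted.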